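Here is the step as drawn: `C[CH3:1].[H]/N=[C:6](/C)[NH2:9]>>[H]/N=[C:6](/C)[CH2:1]C.[NH3:9]`. The forecaster thought of a four-center exchange on seeing these structures. Partner A is `C[CH3:1]`, which bears C1 and H1, and partner B is `[H]/N=[C:6](/C)[NH2:9]`, which bears C6 and N9.

I read the drawing before anything else. C1 carries a methyl group and three hydrogens, and H1 is one of them. C6 carries a methyl group, the imine nitrogen and the amino nitrogen N9. On the right, C6 keeps its methyl group and its imine nitrogen and now bears an ethyl group. N9 leaves with H1 as ammonia. So I count four changes. C6-C1 forms and N9-H1 forms. C1-H1 breaks and C6-N9 breaks. The reacting atoms C1, H1, N9 and C6 make a ring of four atoms.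

Now the forecaster's line of thought. The forecaster reasoned that nothing in this step was activated. It reasoned that C1 had no neighbouring pi system or heteroatom to stabilise a developing charge. It judged C6-N9 hard to sever because conjugation with the imine nitrogen should give that bond partial double-bond character. It thought the sharp angle at the bridging hydrogen would give poor overlap for the transfer. It concluded that the barrier should lie in the range of uncatalysed additions of alkane carbon-hydrogen bonds across polar sigma bonds. The forecaster expected C1-H1 to be stretched at the saddle point. It expected C6-C1 to be still long because carbon-carbon bond formation should trail the hydrogen transfer. It pictured bond breaking and bond making at comparable progress, and it concluded that the transition state should sit centrally.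

I leave the forecast now and take the calculation item by item. I start with the frontier orbitals, since they cost me nothing to line up. Partner A has the HOMO of partner A at -9.3 eV at B3LYP-D3(BJ)/def2-SVP and the LUMO of partner A at 1.7 eV at B3LYP-D3(BJ)/def2-SVP. Partner B has the HOMO of partner B at -6.4 eV at B3LYP-D3(BJ)/def2-SVP and the LUMO of partner B at 1.0 eV at B3LYP-D3(BJ)/def2-SVP. I pair them across the two molecules. The gap from the HOMO of partner B to the LUMO of partner A at B3LYP-D3(BJ)/def2-SVP, 8.1 eV, is smaller than the gap from the HOMO of partner A to the LUMO of partner B at B3LYP-D3(BJ)/def2-SVP, 10.2 eV.

Next I need energies, and a convention for them. Unless something else is named, an energy here is an electronic energy at ωB97M-V/def2-TZVP on geometries from B3LYP-D3(BJ)/def2-SVP in the gas phase, and a barrier is counted from the separated molecules. I want the parts of the climb before the whole. The 65.1 kcal/mol of electronic energy to distort partner A, the 24.5 kcal/mol of electronic energy to distort partner B and the electronic interaction energy of -6.7 kcal/mol between them add up to the barrier of 82.9 kcal/mol in electronic energy above the separated molecules at B3LYP-D3(BJ)/def2-SVP in the gas phase. Now the climb itself. With the saddle point and the minima on both sides kept as optimised at B3LYP-D3(BJ)/def2-SVP, the barrier in electronic energy above the separated molecules in the gas phase comes to 82.9 kcal/mol at B3LYP-D3(BJ)/def2-SVP, 87.3 kcal/mol at M06-2X/def2-TZVP and 87.5 kcal/mol at ωB97M-V/def2-TZVP. The blind forecast of 85.0 kcal/mol for the barrier in electronic energy above the separated molecules at ωB97M-V/def2-TZVP//B3LYP-D3(BJ)/def2-SVP in the gas phase lies 2.5 kcal/mol under the calculated value.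

On to the geometry, one bond at a time. I take C6-C1. The optimised structures have C6-C1 measuring 1.52 Å at the product end of the path and C6-C1 measuring 2.23 Å at the transition state. The forecast of 2.10 Å for C6-C1 is 0.13 Å shorter than the calculated value and counts as a hit.

My next bond is C1-H1. The calculation has C1-H1 measuring 1.10 Å at the reactant end of the path and C1-H1 measuring 1.71 Å at the transition state. The forecast of 1.50 Å for C1-H1 is 0.21 Å shorter than the calculated value.

Two bonds of the ring remain. For these I note N9-H1 measuring 1.11 Å and C6-N9 measuring 1.58 Å.

I turn from lengths to bond orders. Bond orders are Wiberg bond orders in the IAO basis and charges are IAO charges, at B3LYP-D3(BJ)/def2-SVP. I look at the two bonds to hydrogen and carbon in pairs. The bond order of N9-H1 at the transition state, 0.65, is larger than that of C6-C1, 0.34. The bond order of C1-H1 at the transition state, 0.18, is smaller than that of C6-N9, 0.79.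

Then the charge between the partners. Partner B has given up 0.09 e of charge at the transition state, and partner A has taken up 0.09 e of charge at the transition state.

How far has each bond come? I take the two bonds to H1 now. C1-H1 has covered 81% of the way to its product bond order at the transition state, and N9-H1 has covered 68% of the way to its product bond order. I take the two bonds at C6 next. C6-C1 has covered 34% of the way to its product bond order, and C6-N9 has covered 32% of the way to its product bond order. The four forming and breaking bonds have made 54% of their change in bond order on average. The four changes carry a synchronicity of 0.74 at the transition state. Along the path the bonds change in one stage, and along the path C1-H1 and N9-H1 change together.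

Last, the position of the saddle point on the path: the blind forecast that the transition state would be central holds: the saddle point is central.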